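In `[N-:7]=[N+:4]=[O:6].CC(C)OC(=O)[CH:1]=[CH2:3]>>CC(C)OC(=O)[C@H:1]1[O:6][N:4]=[N:7][CH2:3]1`, the bonds to be made are O6-C1 and N7-C3, while C1-C3 and O6-N4 each drop to a single bond. The step drawn here, read from left to right, is a 1,3-dipolar cycloaddition of nitrous oxide to an alkene. Nitrous oxide, `[N-:7]=[N+:4]=[O:6]`, is an open chain of three atoms: the terminal N7 carries the formal negative charge, the central N4 carries the formal positive charge, and the terminal O6 is bonded to N4 alone. The alkene, `[CH2:3]=[CH:1]C(=O)OC(C)C`, is the isopropyl ester of acrylic acid. Its C1 bears one hydrogen and the ester group, and its C3 is a methylene end. O6 attaches to the ester-bearing carbon C1, and N7 attaches to the methylene carbon C3. New in the product, `CC(C)OC(=O)[C@@H:1]1[CH2:3][N:7]=[N:4][O:6]1`, is a five-membered ring containing C1, O6, N4, N7 and C3, and the formal charges of N7 and N4 are gone. C1 is now a stereocentre, drawn as one configuration, bearing the ester group, one hydrogen, O6 and C3. C3 now bears N7 and two hydrogens.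

Barriers from the separated molecules, in electronic energy, in the gas phase, on geometries optimised at B3LYP-D3(BJ)/def2-SVP. This step's barrier is 30.9 kcal/mol at M06-2X/def2-TZVP and 28.1 kcal/mol at ωB97M-V/def2-TZVP: it moves by -2.8 kcal/mol. For that change the class's median is -3.1 kcal/mol over 79 steps computed alike; eight of ten lie between -3.5 kcal/mol and -2.7 kcal/mol; this step lies inside that span. Take the barrier at M06-2X/def2-TZVP of a next step computed alike and add the median of its class; the barrier at ωB97M-V/def2-TZVP should lie within 0.4 kcal/mol of that: of the steps counted, eight of ten or more bear that out. This step's own barriers, 30.9 kcal/mol at M06-2X/def2-TZVP and 28.1 kcal/mol at ωB97M-V/def2-TZVP, differ by 2.8 kcal/mol; the sum with the median, 27.8 kcal/mol, is 0.3 kcal/mol off, within the allowance. This step is one of the 79 steps counted.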